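`CC(C)(C)[C:5]1=[CH:2][C@@H:8](C)[C:9](=[O:3])[CH2:7]1>>CC(C)(C)[C:5](/[CH:2]=[CH:8]/C)=[CH2:7].[C-:9]#[O+:3]`

`C[C@H:8]1[CH:2]=[C:5](C=O)[CH2:7][C:9]1=[O:3]>>C/[CH:8]=[CH:2]/[C:5](C=O)=[CH2:7].[C-:9]#[O+:3]`

The two reactions drawn here belong to one class: read from left to right, each is a cheletropic loss of carbon monoxide from a cyclic ketone to a diene.

The tert-butyl member and the formyl member share one skeleton, a five-membered cyclic ketone with one double bond in the ring. In either reactant the ring runs C5, C2, C8, C9, C7 and back to C5. C9 is the carbonyl carbon and carries O3, and C2-C5 is the ring double bond. C8 bears a methyl group and a hydrogen, and C7 is a methylene carbon. In both reactions C8-C9 breaks and C7-C9 breaks, so C9 leaves the ring with O3 as carbon monoxide. No new bond forms between atoms that were apart. C2-C5 drops to a single bond, C8-C2 rises to a double bond, and C5-C7 rises to a double bond. C9-O3 is drawn double in the ketone and triple in carbon monoxide. The one group that differs stands on C5: a tert-butyl group in the tert-butyl member, a formyl group in the formyl member. C5 is no end of a breaking bond; it is bonded to C7, which loses C9. The second product is an open-chain diene, its carbons running C7, C5, C2, C8, with the methyl group on C8 and the varied group on C5.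

Every barrier below is an electronic energy in the gas phase; gaps of 1.0 kcal/mol or less are left uncalled; either member's barrier starts from the reactant at its lowest located minimum; no structure is optimised anew for either level: the geometries are those of B3LYP-D3(BJ)/def2-SVP.

At B3LYP-D3(BJ)/def2-SVP one finds a barrier of 53.5 kcal/mol for the tert-butyl member and of 49.6 kcal/mol for the formyl member: the formyl member has the lower barrier, by 3.9 kcal/mol.

At B3LYP-D3(BJ)/def2-TZVP the calculation gives 50.0 kcal/mol for the tert-butyl member and 46.2 kcal/mol for the formyl member: the formyl member has the lower barrier, by 3.8 kcal/mol.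

The tert-butyl member's barrier moves by -3.5 kcal/mol from B3LYP-D3(BJ)/def2-SVP to B3LYP-D3(BJ)/def2-TZVP, the formyl member's by -3.4 kcal/mol; the formyl member's barrier less the tert-butyl member's makes a gap of -3.9 kcal/mol before the change and of -3.8 kcal/mol after, a move of 0.1 kcal/mol.

Across 320 counted pairs of 264 reactions in this class, by size, the median move is 3.4 kcal/mol for a barrier and 0.2 kcal/mol for a gap, and eight gaps of ten move by 0.5 kcal/mol or less; among the 131 pairs with a called gap at B3LYP-D3(BJ)/def2-SVP the order is the same at B3LYP-D3(BJ)/def2-TZVP for 107, the other way round for none and too close to call for 24; this pair is among those counted.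

As for a further pair of this class, the gap at B3LYP-D3(BJ)/def2-SVP carries over to B3LYP-D3(BJ)/def2-TZVP as it is, within 0.5 kcal/mol in eight cases of ten; a single barrier is another matter: its median move, 3.4 kcal/mol, is at least twice the gap's, 0.2 kcal/mol; how true either level is lies outside these numbers.

The gap of this pair moves by 0.1 kcal/mol, which lies within the 0.5 kcal/mol that covers eight cases of ten; the formyl member has the lower barrier at B3LYP-D3(BJ)/def2-SVP and at B3LYP-D3(BJ)/def2-TZVP alike: the order holds.

How often such an estimate holds was counted on some computed cases of the class; for further cases it may hold less often.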